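`CO[C:4]([CH:5]=[CH2:7])=[CH2:3].FC(F)[CH:8]=[O:6]`

A methoxy group sits on C4 of the diene `[CH2:7]=[CH:5][C:4](=[CH2:3])OC`, and C3 and C7 are the two end carbons of its chain. The partner is an aldehyde. In one member it is `[O:6]=[CH:8]C(F)F`, with a difluoromethyl group on the carbonyl carbon C8; in the other it is `O=Cc1ccccc1Cl`, with a 2-chlorophenyl group at that same carbon. For the difluoromethyl member the reaction is drawn as `CO[C:4]([CH:5]=[CH2:7])=[CH2:3].FC(F)[CH:8]=[O:6]>>CO[C:4]1=[CH:5][CH2:7][C@H:8](C(F)F)[O:6][CH2:3]1`. C7-C8 and C3-O6 form, C8-O6, C3-C4 and C5-C7 drop to single bonds, C5-C4 rises to a double bond, and the product holds a ring of six atoms. The one change in structure thus stands directly on an atom of a new bond.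

The forecaster reasoned that the methoxy group would make the diene nucleophilic and that the electrophilic character of the aldehyde carbonyl would govern the barrier. It reasoned that the difluoromethyl group would draw electron density from the carbonyl with no conjugation to feed it back. The forecaster expected the ring of the 2-chlorophenyl group to conjugate with the carbonyl and to stabilize the starting aldehyde. The forecaster expected the difluoromethyl member to have the lower barrier, and it guessed how wide the gap would be.

Unless something else is named, an energy here is an electronic energy at ωB97M-V/def2-TZVP on geometries from B3LYP-D3(BJ)/def2-SVP in the gas phase and a barrier is counted from the separated molecules. The blind forecast that the difluoromethyl member would have the lower barrier holds: the barrier in electronic energy above the separated molecules at ωB97M-V/def2-TZVP//B3LYP-D3(BJ)/def2-SVP in the gas phase for the difluoromethyl member, 23.7 kcal/mol, is lower than that for the 2-chlorophenyl member, 28.4 kcal/mol. On the size of the gap, the blind forecast of 4.0 kcal/mol for the gap by which the difluoromethyl member would lie below the other, both barriers taken in electronic energy above the separated molecules at ωB97M-V/def2-TZVP//B3LYP-D3(BJ)/def2-SVP in the gas phase, came out 0.7 kcal/mol too small, which counts as a hit. With the group on C8 exchanged, the barrier in electronic energy above the separated molecules at ωB97M-V/def2-TZVP//B3LYP-D3(BJ)/def2-SVP in the gas phase of the difluoromethyl member lies 4.7 kcal/mol below that of the 2-chlorophenyl member.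

The transition states come next, and by bond order is meant the Wiberg bond order in the IAO basis, at B3LYP-D3(BJ)/def2-SVP. C7-C8 is the bond at the carbon that carries the varied group. C7-C8 at the transition state of the 2-chlorophenyl member, 2.03 Å, is longer than that bond at the transition state of the difluoromethyl member, 1.95 Å. As for progress in bond order, the share of its change in bond order that C7-C8 has made at the transition state of the 2-chlorophenyl member, 49%, and that at the transition state of the difluoromethyl member, 51%, are about the same. The other new bond, C3-O6, closes on the oxygen of the same carbonyl group. C3-O6 at the transition state of the 2-chlorophenyl member, 1.97 Å, is shorter than that bond at the transition state of the difluoromethyl member, 2.14 Å. The share of its change in bond order that C3-O6 has made at the transition state of the difluoromethyl member, 32%, is smaller than that at the transition state of the 2-chlorophenyl member, 43%. Within the difluoromethyl member, C7-C8 is further along than C3-O6 at the transition state of the difluoromethyl member. On the path as a whole, the transition state is central in both members.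

The end of the step can be set beside these structures. For the ring products, the reaction energy in electronic energy between the separate, relaxed molecules of the two sides at ωB97M-V/def2-TZVP//B3LYP-D3(BJ)/def2-SVP in the gas phase for the 2-chlorophenyl member, -26.2 kcal/mol, is higher than that for the difluoromethyl member, -33.4 kcal/mol. The method used for the geometries has its own pair of barriers: the barrier in electronic energy above the separated molecules at B3LYP-D3(BJ)/def2-SVP in the gas phase for the 2-chlorophenyl member, 22.5 kcal/mol, is higher than that for the difluoromethyl member, 17.4 kcal/mol.

How does the C7-C8 distance at the transition state go with the barrier?

In this pair the lower barrier in electronic energy above the separated molecules at ωB97M-V/def2-TZVP//B3LYP-D3(BJ)/def2-SVP in the gas phase goes with the shorter C7-C8 distance at the transition state.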